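`CC(C)(C1CCCC1)[c:5]1[n:7][s:6][c:1](=O)[o:9]1>>CC(C)(C1CCCC1)[C:5]#[N+:7][S-:6].O=[C:1]=[O:9]`

`CC(C)CC(C)(C)[c:5]1[n:7][s:6][c:1](=O)[o:9]1>>CC(C)CC(C)(C)[C:5]#[N+:7][S-:6].O=[C:1]=[O:9]`

As drawn, from left to right, either reaction is a loss of carbon dioxide from a 1,3,4-oxathiazol-2-one to a nitrile sulfide.

Both the cyclopentyl member and the isobutyl member carry the same five-membered ring, built from C5, N7, S6, C1 and O9. C1 holds a carbonyl oxygen outside the ring and is bonded to S6 and O9; C5 is bonded to O9 and, by a double bond, to N7; N7 is bonded to S6. In both members two ring bonds break, C5-O9 and S6-C1, and no new bond forms between atoms that were apart. C1-O9 rises to a double bond. C5-N7, a double bond in the ring, is drawn as a triple bond in the product. The nitrogen-sulfur bond stays, with a formal positive charge on N7 and a formal negative charge on S6. The ring opens into two products: a nitrile sulfide holding C5, N7 and S6, and carbon dioxide holding C1, O9 and the carbonyl oxygen. C5 bears a quaternary carbon with two methyl groups in both members. The third group on that carbon is the one change: a cyclopentyl ring in the cyclopentyl member, an isobutyl group in the isobutyl member. This group stands on the carbon attached to C5, two bonds from C5, and is bonded to none of the reacting atoms.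

No lower barrier is named where the two lie within 1.0 kcal/mol; the numbers compared are electronic energies in the gas phase; both members' barriers are counted from the reactant at its lowest located minimum; no structure is optimised anew for either level: the geometries are those of B3LYP-D3(BJ)/def2-SVP. The barriers at B3LYP-D3(BJ)/def2-SVP are 30.9 kcal/mol for the cyclopentyl member and 31.9 kcal/mol for the isobutyl member; the gap, 1.0 kcal/mol, is too close to call. The cyclopentyl member's barrier stands at 29.3 kcal/mol and the isobutyl member's at 30.7 kcal/mol at B3LYP-D3(BJ)/def2-TZVP; between the two lies a gap of 1.4 kcal/mol, the cyclopentyl member being the lower. Set against B3LYP-D3(BJ)/def2-SVP, B3LYP-D3(BJ)/def2-TZVP moves the cyclopentyl member's barrier by -1.6 kcal/mol and the isobutyl member's by -1.2 kcal/mol; the gap between the two, counted as the isobutyl member's barrier less the cyclopentyl member's, changes from +1.0 kcal/mol to +1.4 kcal/mol, by 0.4 kcal/mol. Taking the counted pairs of the class together, 189 pairs of 157 reactions, the same change of level moves a barrier by 0.6 kcal/mol in the median and a pair's gap by 0.2 kcal/mol, sizes without sign; eight of ten gaps move by 0.4 kcal/mol or less; among the 73 pairs with a called gap at B3LYP-D3(BJ)/def2-SVP the order is the same at B3LYP-D3(BJ)/def2-TZVP for 72, the other way round for none and too close to call for 1; this pair is one of those counted. Where a further pair of the class comes in, the gap at B3LYP-D3(BJ)/def2-TZVP is estimated as the gap at B3LYP-D3(BJ)/def2-SVP, plus or minus 0.4 kcal/mol in eight cases of ten; against a gap's 0.2 kcal/mol, a barrier's own median move is 0.6 kcal/mol: twice as much or more; the 0.4 kcal/mol comes from the spread of the gaps' moves and says nothing of the error of either level. Here the gap moves by 0.4 kcal/mol, which is within the allowance of 0.4 kcal/mol; and an order that cannot be called at B3LYP-D3(BJ)/def2-SVP is called at B3LYP-D3(BJ)/def2-TZVP: the lower barrier is the cyclopentyl member's.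

How often such an estimate holds was counted on some computed cases of the class; for further cases it may hold less often.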